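`C[CH:5]=[N+:1]=[N-:2].C[C:3](C)=[CH:6]C1CCC1`

Bonds to make: C5-C3 and N2-C6, in `C[CH:5]=[N+:1]=[N-:2].C[C:3](C)=[CH:6]C1CCC1>>C[C@H:5]1[N:1]=[N:2][C@H:6](C2CCC2)[C:3]1(C)C`. C5-N1 drops to a single bond, and C3-C6 drops to a single bond. Reading the labels: C5 is the diazo carbon and carries one methyl group and one hydrogen. N1 is the central nitrogen with the formal plus charge, N2 the terminal nitrogen with the formal minus charge. C3 is the alkene carbon with two methyl groups, C6 the alkene carbon with one hydrogen and the cyclobutyl ring. Note the pairing: C5 goes to C3, the carbon with the two methyl groups, and N2 goes to C6. The two new bonds close a five-membered ring of C5, N1, N2, C6 and C3. The four-membered ring on C6 comes through untouched, and C5 and C6 are stereocentres in the product as drawn.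

As drawn, from left to right, this step is a 1,3-dipolar cycloaddition of a diazo compound to an alkene.

How high is the saddle point between these two ends? What does that number become as bare electronic energy gives way to the other kinds of energy? And where does the step lead?

Convention for all of this: unless the sentence names something else, read every energy as electronic energy at ωB97M-V/def2-TZVP on geometries from B3LYP-D3(BJ)/def2-SVP in the gas phase and every barrier as measured from the separated molecules. The starting number from the calculation is a barrier of 17.8 kcal/mol above the separated molecules, in electronic energy at ωB97M-V/def2-TZVP//B3LYP-D3(BJ)/def2-SVP in the gas phase.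

Now through the kinds of energy, one at a time. Zero-point energy comes in with a barrier of 19.4 kcal/mol above the separated molecules, in electronic energy with zero-point energy at ωB97M-V/def2-TZVP//B3LYP-D3(BJ)/def2-SVP in the gas phase. Enthalpy then gives a barrier of 18.5 kcal/mol above the separated molecules, in enthalpy at ωB97M-V/def2-TZVP//B3LYP-D3(BJ)/def2-SVP in the gas phase. As a shift, going from electronic energy to enthalpy at B3LYP-D3(BJ)/def2-SVP in the gas phase moves the barrier, counted from the separated molecules, by 0.7 kcal/mol: the two values count as about the same. For free energy, the same saddle point has a barrier of 33.1 kcal/mol above the separated molecules, in free energy (harmonic, 1 atm) at ωB97M-V/def2-TZVP//B3LYP-D3(BJ)/def2-SVP in the gas phase. As a shift, going from electronic energy to free energy (harmonic, 1 atm) at B3LYP-D3(BJ)/def2-SVP in the gas phase raises the barrier, counted from the separated molecules, by 15.3 kcal/mol. The treatment of low modes enters with a barrier of 33.2 kcal/mol above the separated molecules, in free energy (low modes after Grimme, 1 atm) at ωB97M-V/def2-TZVP//B3LYP-D3(BJ)/def2-SVP in the gas phase.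

The standard state fixes the concentration or pressure each species is taken to have when a free energy is quoted, and for dissolved species that reference is unit molar concentration. Changing the standard state gives a barrier of 31.2 kcal/mol above the separated molecules, in free energy (harmonic, 1 M) at ωB97M-V/def2-TZVP//B3LYP-D3(BJ)/def2-SVP in the gas phase. With the low-mode treatment on top, the saddle point has a barrier of 31.4 kcal/mol above the separated molecules, in free energy (low modes after Grimme, 1 M) at ωB97M-V/def2-TZVP//B3LYP-D3(BJ)/def2-SVP in the gas phase.

Where the step leads: the calculation finds a -36.3 kcal/mol reaction energy between the minima at the two ends of the path, in electronic energy at ωB97M-V/def2-TZVP//B3LYP-D3(BJ)/def2-SVP in the gas phase. The path ends with a -27.6 kcal/mol reaction energy between the minima at the two ends of the path, in electronic energy at B3LYP-D3(BJ)/def2-SVP in the gas phase.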